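Let us put on the board the bonds that have to be made and broken in `Brc1ccc([CH2:6][OH:5])cc1.CC/[CH:1]=[N:9]/C>>Brc1ccc([CH:6]=[O:5])cc1.CC[CH2:1][NH:9]C`: H6-C1 and H5-N9 form, and H6-C6 and O5-H5 break.

The step drawn here, read from left to right, is an uncatalysed transfer of two hydrogens from an alcohol to an imine.

We read the two partners off the drawing. On the left stands a benzene ring with bromine at one corner and C6 at the opposite corner; C6 carries H6 and O5, and O5 carries H5. The other partner is short: C1 is doubly bonded to N9, C1 bears an ethyl group and N9 a methyl group. So H6 has to pass from C6 to C1, and H5 from O5 to N9. C6 and C1 are the two carbons that share H6 in the course of the step; O5 and N9 are the two atoms that share H5. In the drawing, C6-O5 rises to a double bond and C1-N9 drops to a single bond. The right side holds an aldehyde and an amine with the former H5 on N9. The ring, the bromine, the ethyl group and the methyl group stand on both sides alike. What the drawing leaves open is how high the path climbs and where on it the transition state stands.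

Two conventions go on the board. First, the level is B3LYP-D3(BJ)/def2-SVP in the gas phase, the energies are given in electronic energy and a barrier is counted from the complex of the two partners, unless something else is named. Second, bond orders are Wiberg bond orders in the IAO basis.

Now we walk the path from the reactant end, with our eyes on H6 and H5 and the atoms that hold or receive them. At 6% of the stretch of the path in which the bonds change, the electronic energy at B3LYP-D3(BJ)/def2-SVP in the gas phase is 17.3 kcal/mol above the complex of the two partners, with H6-C1 at 1.87 Å (bond order 0.06), H5-N9 at 1.58 Å (0.17), H6-C6 at 1.11 Å (0.87), O5-H5 at 1.00 Å (0.70).

We stay with the same four bonds and move on to the top of the path. Where does the transition state lie? The transition state is reached at 41% of the stretch of the path in which the bonds change. What do H6-C1, H5-N9, H6-C6 and O5-H5 look like there? At 41% of the stretch of the path in which the bonds change, the electronic energy at B3LYP-D3(BJ)/def2-SVP in the gas phase is 31.3 kcal/mol above the complex of the two partners, with H6-C1 at 1.56 Å (bond order 0.30), H5-N9 at 1.13 Å (0.61), H6-C6 at 1.26 Å (0.61), O5-H5 at 1.39 Å (0.28).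

How high is the barrier? We find a barrier of 31.3 kcal/mol in electronic energy above the complex of the two partners at B3LYP-D3(BJ)/def2-SVP in the gas phase. Beside it stands a barrier of 37.1 kcal/mol in electronic energy above the complex of the two partners at ωB97M-V/def2-TZVP//B3LYP-D3(BJ)/def2-SVP in the gas phase.

How far have the bond changes come at the transition state? Judged by how far the bond changes have come at the transition state, 48% on average (under 40% early, over 60% late), the transition state is central; the per cent of the stretch says where it lies on the way, which is another measure. The path has a single stage.

We walk on to C6 and O5, the two atoms that give up H6 and H5. At 97% of the stretch of the path in which the bonds change, the electronic energy at B3LYP-D3(BJ)/def2-SVP in the gas phase is 6.7 kcal/mol above the complex of the two partners, with H6-C1 at 1.12 Å (bond order 0.88), H5-N9 at 1.02 Å (0.86), H6-C6 at 2.01 Å (0.04), O5-H5 at 1.83 Å (0.05). The point at 97% of that stretch is not the path's end: its energy stands 6.6 kcal/mol above the minimum at the product end of the path. The calculation gives a 0.1 kcal/mol reaction energy in electronic energy between the minima at the two ends of the path at B3LYP-D3(BJ)/def2-SVP in the gas phase.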